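`[O:2]=[CH2:4].[H]/N=[C:7](/C)[OH:3]>>[H]/N=[C:7](/C)[O:2][CH2:4][OH:3]`

Of the three places on the path, is it at the transition state that the oxygen atom of the aldehyde's carbonyl group is most negative?

Formaldehyde, `[O:2]=[CH2:4]`, meets an imidic acid, `[H]/N=[C:7](/C)[OH:3]`, whose central carbon atom holds a methyl group, an imine nitrogen atom and a hydroxyl group. The product is `[H]/N=[C:7](/C)[O:2][CH2:4][OH:3]`. C4-O3 forms, C7-O2 forms and C7-O3 breaks, and the reacting atoms make a ring of four atoms at the transition state.

In the calculation, where the path begins, the two partners lie side by side in one complex.

Reactant end of the path, transition state, product end: in that order, the labelled atoms' IAO charges, at B3LYP-D3(BJ)/def2-SVP, in e: C4 0.15, 0.18, 0.15; O2 -0.34, -0.57, -0.38; C7 0.36, 0.39, 0.35; O3 -0.50, -0.48, -0.52.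

O2 is the carbonyl oxygen atom of formaldehyde, joined there to the methylene carbon atom alone and in the product also to the imidate carbon atom; of the three places it is at the transition state that O2 is most negative: by 0.23 e against the reactant end of the path, by 0.19 e against the product end.

Once more in the order reactant end of the path, transition state, product end, the bonds that change have these Wiberg orders (IAO basis, at B3LYP-D3(BJ)/def2-SVP): C4-O3 0.00, 0.63, 1.00; C7-O2 0.00, 0.25, 1.01; C7-O3 1.06, 0.44, 0.00; C4-O2 1.96, 1.34, 0.94.

C4-O3 joins the methylene carbon atom to the hydroxyl oxygen atom, and C7-O2 joins the imidate carbon atom to the former carbonyl oxygen atom; of the bonds that form or break, C4-O3, which forms, has come furthest at the transition state, 63% of its change in bond order, and C7-O2, which forms, least, 25%.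

A synchronicity of 1 would mean that the bonds that form or break (C4-O3, C7-O2 and C7-O3) have all gone through the same share of their change in bond order at the transition state; it is 0.76, and the bonds that only change their order are not counted in it.

The transition state has a single imaginary frequency of 579i cm-1; of the stretching of the three forming and breaking bonds in that mode C7-O3 makes up the largest share, 38%.

Reactant end of the path, transition state, product end: in that order, the sum of the Wiberg orders of the changing bonds that end at one atom: O2 (C7-O2 and C4-O2): 1.96, 1.59, 1.95, the transition state's the lowest of the three.

Where a labelled atom with two or more changing bonds is more negative at the transition state than at either end of the path, the sum of these bonds' orders is lowest at the transition state, by 0.10 or more against both ends, in 95 of every 100 such atoms in the steps computed for this set as this one was, neither lowest nor highest by that much in 5, and highest in 0; O2 belongs to the 95 with the lowest sum at the transition state.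

For the passage of the hydroxyl group from the imidate carbon atom to the methylene carbon atom, the computed result is a barrier of 48.7 kcal/mol in electronic energy above the separated molecules at ωB97M-V/def2-TZVP//B3LYP-D3(BJ)/def2-SVP in the gas phase.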